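In `CC[N+:1](=[CH2:7])[O-:8].C1CC[C:6](=[S:5])C1>>CC[N:1]1[CH2:7][S:5][C:6]2(CCCC2)[O:8]1`, C7-S5 forms and O8-C6 forms, while C7-N1 drops to a single bond and S5-C6 drops to a single bond. As drawn, from left to right, this step is a 1,3-dipolar cycloaddition of a nitrone to a thiocarbonyl group. On the left stands the nitrone `[CH2:7]=[N+:1]([O-:8])CC`. Its N1 carries an ethyl group and a positive formal charge; it is joined to the methylene carbon C7 by a double bond and to O8, which bears a negative formal charge, by a single bond. The other reactant, `[S:5]=[C:6]1CCCC1`, is a five-membered carbocycle: C6 is one of its five ring carbons, has two ring methylene groups as neighbours, and carries the terminal atom S5 through a double bond. C7 bears two hydrogens, and C6 bears none. On the right stands `CC[N:1]1[CH2:7][S:5][C:6]2(CCCC2)[O:8]1`, a single neutral molecule with no formal charges. Its new five-membered ring holds, in sequence, N1, C7, S5, C6 and O8, with O8 bonded back to N1. C6 is the spiro centre shared by this ring and the carbocycle, and its two heteroatom neighbours are S5 and O8. N1 has three single bonds, to the ethyl group, to C7 and to O8. One set of geometries, optimised at B3LYP-D3(BJ)/def2-SVP, serves both levels; the energies are electronic, in the gas phase; reaction energies are differences between the separate, relaxed molecules of the two sides. The reaction energy of this step is -26.1 kcal/mol at B3LYP-D3(BJ)/def2-SVP, -20.0 kcal/mol at B3LYP-D3(BJ)/def2-TZVP, a shift of +6.1 kcal/mol. Within the class, over 40 counted steps, the shift has its median at +5.3 kcal/mol; +4.3 kcal/mol to +7.0 kcal/mol holds eight of ten; among those counted, this step lies inside that span. For a further step in this class, the reaction energy at B3LYP-D3(BJ)/def2-TZVP is estimated as the one at B3LYP-D3(BJ)/def2-SVP plus 5.3 kcal/mol, with a margin of 1.7 kcal/mol, that span's farthest reach from its median; such a margin covers the move from one level to the other and says nothing of the error left at the second. Applied to this step, the rule turns -26.1 kcal/mol into -20.8 kcal/mol (plus 5.3 kcal/mol), where B3LYP-D3(BJ)/def2-TZVP gives -20.0 kcal/mol; the two values lie 0.8 kcal/mol apart, inside the margin.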